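Four bonds are at stake in `[CH3:7][OH:5].COC[C:4](C)=[O:8]>>[CH2:7]=[O:5].COC[C@H:4](C)[OH:8]`: H7-C4 and H5-O8 have to be made, H7-C7 and O5-H5 have to be broken. What are the two molecules on the left? One is methanol, `[CH3:7][OH:5]`, whose carbon C7 bears H7 and whose oxygen O5 bears H5. The other is methoxyacetone, `COC[C:4](C)=[O:8]`, whose carbonyl group joins C4 to O8. And what stands on the right? You find formaldehyde, `C=O`, and the secondary alcohol `COC[C@H](C)O`. As drawn, from left to right, this step is an uncatalysed transfer of two hydrogens from an alcohol to a carbonyl group.

Now follow each hydrogen in turn, and keep your eye on the labels. H7 is bonded to C7 on the left and to C4 on the right: H7-C7 breaks and H7-C4 forms. H5 is bonded to O5 on the left and to O8 on the right: O5-H5 breaks and H5-O8 forms. What becomes of the heavy atoms that these two hydrogens leave and reach? C7-O5 rises to a double bond, so the carbon of methanol ends up as the carbon of formaldehyde. C4-O8 drops to a single bond, so the carbonyl carbon ends up as a carbon bearing a hydroxyl group.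

What else do the reacting atoms carry? C7 bears two hydrogens in addition to H7, and no carbon group stands on it. O5 is bonded to C7 and H5 and to nothing else. C4 bears a methyl group and a methoxymethyl group. Walk along that second group and you meet a methylene carbon, then the ether oxygen, then a methyl group, so the ether oxygen stands one carbon away from C4. No bond to that oxygen changes anywhere in the reaction. On the right, C4 bears four different substituents: the former H7, the oxygen O8 with the former H5 on it, the methyl group and the methoxymethyl group. C4 is therefore a stereocentre, and the product is drawn with one configuration at that centre.

How far a bond has come means the share that it has made of its change in Wiberg bond order between the path's two ends; energies are electronic, at B3LYP-D3(BJ)/def2-SVP, in the gas phase, counted from the complex of the two partners. 34.0 kcal/mol is the barrier, +10.7 kcal/mol the reaction energy. At the saddle point H7-C4 measures 1.35 Å (bond order 0.44), H5-O8 measures 1.15 Å (bond order 0.48), H7-C7 measures 1.33 Å (bond order 0.48) and O5-H5 measures 1.23 Å (bond order 0.39). The 93 steps of its class, computed alike, have a median of 51% for how far the four forming and breaking bonds have come at the saddle point, and eight of ten lie between 48% and 53%; here it is 51% on the mean: this step lies inside that span. These steps split at their median reaction energy, +5.8 kcal/mol: the less uphill half has its saddle points at a median of 50%, the other half at 52%: in this class the bonds have come less far at the saddle points of the less uphill steps; this step is of the more uphill half. Taken class by class, 154 classes computed alike: the classes' saddle points lie at a median of 26% in the third with the most downhill median reaction energies (-108.0 kcal/mol to -35.0 kcal/mol), 39% in the middle third, 51% in the third at the uphill end (-10.0 kcal/mol to +38.3 kcal/mol); this step's class, at +5.8 kcal/mol, belongs to the last third; for related steps textbooks know this direction, the more downhill the earlier the saddle point, as the Hammond postulate. On a next step of this step's class allow for 3 points to either side of the class's median: eight of ten or more of its steps lie within that; less far the less uphill that next step is.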